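For the step `CC(=O)O/C(C)=[C:9]1/[CH2:5][C:2](=O)[O:7]1>>CC(=O)OC(C)=[C:9]=[CH2:5].O=[C:2]=[O:7]`, which bonds change, and what does its barrier say about a further step of its class? Two bonds have to break, C5-C2 and O7-C9, while C5-C9 and C2-O7 each rise to a double bond. The step drawn here, read from left to right, is a loss of carbon dioxide from a 4-alkylidene beta-lactone to an allene. The reactant `CC(=O)O/C(C)=[C:9]1/[CH2:5][C:2](=O)[O:7]1` holds a four-membered ring of C2, C5, C9 and O7. C2 is the carbonyl carbon of the lactone and bears an oxygen outside the ring. C5 is a methylene group between C2 and C9. C9 carries a double bond to a carbon outside the ring, and that carbon bears a methyl group and an acetoxy group. In the allene `[CH2:5]=[C:9]=C(C)OC(C)=O`, C9 is the middle carbon and C5 a methylene end. The carbon with the methyl and acetoxy groups is the other end. In carbon dioxide `O=[C:2]=[O:7]`, C2 stands between O7 and the carbonyl oxygen of the lactone. Every barrier here is an electronic energy at B3LYP-D3(BJ)/def2-SVP; every barrier is taken from the reactant at its lowest located minimum; no structure was relaxed in a solvent model: each such model acts on the gas-phase geometries as they are. This step's barrier is 48.5 kcal/mol in the gas phase and 48.3 kcal/mol in a conductor-like polarizable continuum model of acetonitrile; that makes a shift of -0.2 kcal/mol. In the class as counted, 60 steps, the shifts centre on a median of -2.1 kcal/mol, with eight of ten inside -3.6 kcal/mol to -0.5 kcal/mol; this step belongs to those counted and lies above that span. With a further step of the class in view, to get the barrier in the conductor-like model of acetonitrile, take 2.1 kcal/mol off the one in the gas phase; the margin that goes with the estimate is 1.6 kcal/mol (so far does the span reach from its median); the margin speaks of the shift alone and leaves open whether the continuum model is right; more than half of the median shift is margin here (1.6 kcal/mol of 2.1 kcal/mol): the direction carries to a further step, the size much less so. Taking this step as the case, 48.5 kcal/mol less 2.1 kcal/mol is 46.4 kcal/mol; the calculation in the conductor-like model of acetonitrile gives 48.3 kcal/mol, so that 1.9 kcal/mol lies between the two, outside the margin; had nothing been taken off, only 0.2 kcal/mol would lie between the two: this step is served better without the rule.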